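The forecaster thought first of the boron atom and the two oxygen atoms on it. The reaction as drawn is `C[C:2]#[C:4]C.C1CC1O[BH:9]OC1CC1>>C/[C:2](=[CH:4]\C)[B:9](OC1CC1)OC1CC1`. As drawn, from left to right, this step is a hydroboration of an alkyne by a free monomeric borane, boron and hydrogen adding to one side over four centres. Partner A is `C[C:2]#[C:4]C`, which bears C2 and C4, and partner B is `[BH:9](OC1CC1)OC1CC1`, which bears H9 and B9. Each oxygen on B9 carries a cyclopropyl ring, and C2 and C4 each carry a methyl group. The drawing asks for these changes: C2-B9 forms, C4-H9 forms and B9-H9 breaks, while the C2-C4 triple bond drops to a double bond.

The forecaster reasoned that each oxygen lone pair would donate into the empty orbital on boron. That donation should blunt the electrophilicity of boron, and the alkyne should have to compete with two oxygen donors for the same orbital. The forecaster concluded that the barrier from the complex would have to pay for this competition and for a less mobile hydride. With such a barrier the transition state should be central. The forecaster pictured B9-H9 stretched beyond its normal length and C4-H9 still long.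

Four things need checking: two lengths, the position of the saddle point and the height of the barrier. A prior question comes first: does the path stop anywhere on the way? The path has a single stage. The saddle point itself has a single imaginary frequency of 562i cm-1. Which motion does that mode carry? Of the stretching of the three forming and breaking bonds in the imaginary mode, C4-H9 makes up 85%.

Now the lengths, beginning with the bond that breaks. Where does B9-H9 start, and where does it stand at the saddle point? The calculation has a B9-H9 distance of 1.21 Å at the reactant end of the path and a B9-H9 distance of 1.27 Å at the transition state. The forecast of 1.40 Å for B9-H9 came out 0.13 Å too long. What, then, of the new bond from hydrogen to C4? The path ends with a C4-H9 distance of 1.10 Å at the product end of the path, and the optimised saddle point has a C4-H9 distance of 1.69 Å at the transition state. The forecast of 1.50 Å for C4-H9 came out 0.19 Å too short. That leaves the contact between boron and carbon. Here the transition state has a C2-B9 distance of 1.72 Å, and the product end brings a C2-B9 distance of 1.57 Å at the product end of the path.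

Distances need a second measure beside them, and by bond order is meant the Wiberg bond order in the IAO basis, by charge the IAO charge, at B3LYP-D3(BJ)/def2-SVP. The saddle point carries a bond order of 0.59 for C2-B9 at the transition state, a bond order of 0.19 for C4-H9 and a bond order of 0.67 for B9-H9. What of the link between the two alkyne carbons? The same structure has a bond order of 2.13 for C2-C4. How far has each bond come along the whole path? Counted from end to end, C2-B9 has made 59% of its change in bond order, and C4-H9 has made 21% of its change in bond order. B9-H9 has made 29% of its change in bond order. On average the three forming and breaking bonds stand at 36% of their change in bond order. For the position of the saddle point, the blind forecast that the transition state would be central does not hold: the saddle point is early.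

Two quantities remain, the energy of the whole step and the height of its barrier. With energies in view, barriers are counted from the complex of the two partners; unless something else is named they are given in electronic energy, in the gas phase, at ωB97M-V/def2-TZVP//B3LYP-D3(BJ)/def2-SVP. Between its two ends the step has a reaction energy in electronic energy between the minima at the two ends of the path at ωB97M-V/def2-TZVP//B3LYP-D3(BJ)/def2-SVP in the gas phase that comes to -32.3 kcal/mol. What does bending each partner into its saddle-point shape cost? The electronic distortion energy of partner A at B3LYP-D3(BJ)/def2-SVP in the gas phase, 11.5 kcal/mol, is smaller than that of partner B, 39.8 kcal/mol. What comes back once the two interact? Here the calculation has an electronic interaction energy of -24.4 kcal/mol between the two distorted partners at the transition state at B3LYP-D3(BJ)/def2-SVP in the gas phase. Do these three terms close the account? The 11.5 kcal/mol of electronic energy to distort partner A, the 39.8 kcal/mol of electronic energy to distort partner B and the electronic interaction energy of -24.4 kcal/mol between them add up to the barrier of 26.9 kcal/mol in electronic energy above the separated molecules at B3LYP-D3(BJ)/def2-SVP in the gas phase. Counted from the complex, the step has a barrier in electronic energy above the complex of the two partners at B3LYP-D3(BJ)/def2-SVP in the gas phase that comes to 34.0 kcal/mol. The depth of the complex is no sharp number here: in a double-zeta basis close partners borrow each other's basis functions, and that lowers both the complex and the transition state by a few kcal/mol against the separated molecules. And the barrier from the complex, the question everything has been heading toward? The answer is a barrier in electronic energy above the complex of the two partners at ωB97M-V/def2-TZVP//B3LYP-D3(BJ)/def2-SVP in the gas phase that comes to 34.7 kcal/mol. The blind forecast of 27.0 kcal/mol for the barrier in electronic energy above the complex of the two partners at ωB97M-V/def2-TZVP//B3LYP-D3(BJ)/def2-SVP in the gas phase came out 7.7 kcal/mol too low.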